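Start with what is drawn: `N#CC[C:4]#[N+:7][S-:1].CC[C:8](C1CC1)=[O:5]>>CC[C@@:8]1(C2CC2)[C:4](CC#N)=[N:7][S:1][O:5]1`. On the left, C4 is the carbon of the nitrile sulfide, and it carries a methylene group with a cyano group on it. N7 links C4 to S1, with the formal positive charge on N7 and the formal negative charge on S1. The other partner is a ketone: C8 is its carbonyl carbon, bearing an ethyl group and a cyclopropyl group, and O5 is its carbonyl oxygen. Two bonds form, C4-C8 and S1-O5. C8-O5 drops to a single bond, and C4-N7 goes from triple to double as drawn. The product carries a new five-membered ring.

The step drawn here, read from left to right, is a 1,3-dipolar cycloaddition of a nitrile sulfide to a carbonyl group. This way round is computed here as a rival to the other one; whether partners of these two kinds take it in an experiment is not said here.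

Open questions for later me. How high is the saddle point between the two separated molecules and the ring? Does that height stay put when vibrations and temperature enter, or does it move, and which way? What happens to it when the standard state is swapped?

The convention comes before any number: energies are given in electronic energy at ωB97M-V/def2-TZVP//B3LYP-D3(BJ)/def2-SVP in the gas phase, unless something else is named, and a barrier is counted from the separated molecules. The bare figure for this saddle point is a barrier of 19.2 kcal/mol in electronic energy above the separated molecules at ωB97M-V/def2-TZVP//B3LYP-D3(BJ)/def2-SVP in the gas phase.

Now the vibrations. Zero-point energy is the vibrational energy that a molecule keeps even in its lowest vibrational state, and a bare electronic energy leaves it out. Counting it, the step has a barrier of 20.3 kcal/mol in electronic energy with zero-point energy above the separated molecules at ωB97M-V/def2-TZVP//B3LYP-D3(BJ)/def2-SVP in the gas phase. As a shift, going from electronic energy to electronic energy with zero-point energy at B3LYP-D3(BJ)/def2-SVP in the gas phase raises the barrier, counted from the separated molecules, by 1.1 kcal/mol.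

Enthalpy is the next kind along, and here the step has a barrier of 19.6 kcal/mol in enthalpy above the separated molecules at ωB97M-V/def2-TZVP//B3LYP-D3(BJ)/def2-SVP in the gas phase. Seen as a shift, going from electronic energy to enthalpy at B3LYP-D3(BJ)/def2-SVP in the gas phase moves the barrier, counted from the separated molecules, by 0.4 kcal/mol, which counts as about the same.

Then comes free energy, with every mode treated as harmonic. The step now has a barrier of 34.3 kcal/mol in free energy (harmonic, 1 atm) above the separated molecules at ωB97M-V/def2-TZVP//B3LYP-D3(BJ)/def2-SVP in the gas phase. The matching shift is a clause worth keeping: going from electronic energy to free energy (harmonic, 1 atm) at B3LYP-D3(BJ)/def2-SVP in the gas phase raises the barrier, counted from the separated molecules, by 15.1 kcal/mol.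

Next, the low modes. Handled after Grimme, they give the step a barrier of 34.6 kcal/mol in free energy (low modes after Grimme, 1 atm) above the separated molecules at ωB97M-V/def2-TZVP//B3LYP-D3(BJ)/def2-SVP in the gas phase. In shift form, going from electronic energy to free energy (low modes after Grimme, 1 atm) at B3LYP-D3(BJ)/def2-SVP in the gas phase raises the barrier, counted from the separated molecules, by 15.4 kcal/mol.

The last switch is the standard state. Harmonic modes give a barrier of 32.4 kcal/mol in free energy (harmonic, 1 M) above the separated molecules at ωB97M-V/def2-TZVP//B3LYP-D3(BJ)/def2-SVP in the gas phase. Low modes after Grimme give a barrier of 32.8 kcal/mol in free energy (low modes after Grimme, 1 M) above the separated molecules at ωB97M-V/def2-TZVP//B3LYP-D3(BJ)/def2-SVP in the gas phase.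

Note to self: every figure so far belongs to one and the same saddle point. That leaves the other end of the path, the ring itself.

The step shows a reaction energy of -8.6 kcal/mol in electronic energy between the minima at the two ends of the path at B3LYP-D3(BJ)/def2-SVP in the gas phase. It also shows a reaction energy of -22.2 kcal/mol in electronic energy between the minima at the two ends of the path at ωB97M-V/def2-TZVP//B3LYP-D3(BJ)/def2-SVP in the gas phase.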